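Two bonds have to be made and one broken in `Fc1ccccc1[C:4]#[CH:7].C[S:8][OH:1]>>C[S@:8](/[CH:7]=[CH:4]/c1ccccc1F)=[O:1]`: C4-H1 and C7-S8 form, and O1-H1 breaks. The step drawn here, read from left to right, is a syn addition of a sulfenic acid to an alkyne over five centres, giving the vinyl sulfoxide. The five centres are C4, C7, S8, O1 and H1. The alkyne `[CH:7]#[C:4]c1ccccc1F` is a terminal one. C7 is its end carbon and carries its own hydrogen, while C4 is the inner carbon and carries the benzene ring. That ring has a fluorine on the carbon next to the one attached to C4. The partner `C[S:8][OH:1]` is the sulfenic acid: S8 carries a methyl group and O1, and O1 carries H1. In the product `C[S@@:8](=[O:1])/[CH:7]=[CH:4]/c1ccccc1F`, C4-C7 is drawn as a double bond. C4 now bears the former H1 beside the ring, and C7 bears S8 beside its own hydrogen. S8 bears its methyl group, C7 and O1, with O1 now drawn double-bonded to sulfur. Counted from the separated molecules: electronic energies, gas phase, geometries from B3LYP-D3(BJ)/def2-SVP throughout. Between M06-2X/def2-TZVP and ωB97M-V/def2-TZVP this step's barrier moves by -0.6 kcal/mol: from 14.8 kcal/mol to 14.2 kcal/mol. That move has a median of -0.6 kcal/mol in its class (338 steps computed alike) and runs from -1.1 kcal/mol to -0.3 kcal/mol in eight of ten: this step lies inside that span. To estimate the barrier at ωB97M-V/def2-TZVP of a next step computed alike, take its barrier at M06-2X/def2-TZVP, add the median of the class and keep 0.5 kcal/mol as allowance; eight of ten or more of the counted steps lay inside. With no median added, this step's two barriers, 14.8 kcal/mol and 14.2 kcal/mol, are 0.6 kcal/mol apart; the sum with the median is 14.2 kcal/mol, 0.0 kcal/mol the distance left: within the allowance. This step belongs to the 338 steps counted.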